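`C[C:8](C)=[NH:6].C/[CH:2]=[C:5](/C)N`

Two methyl groups sit on C8 of the imine `C[C:8](C)=[NH:6]`, and one hydrogen sits on its nitrogen N6; in the enamine `C/[CH:2]=[C:5](/C)N`, C2 carries a methyl group and a hydrogen, while C5 carries a methyl group and an amino group; the product as drawn is `C[C:8]1(C)[NH:6][C@@:5](C)(N)[C@H:2]1C`. In this step, as in every member of its class, a carbon-carbon bond forms, a carbon-nitrogen bond forms, a carbon-carbon double bond becomes a single bond and a carbon-nitrogen double bond becomes a single bond; the members are steps that start from two molecules, all from a public data set and recomputed here. The sorting looks at the changing bonds and at which of them share an atom, at nothing beyond in the molecules; the members hold up to 10 non-hydrogen atoms.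

The double bond of the imine lies between C8 and N6, and that of the enamine lies between C2 and C5. The two methyl groups on the enamine double bond stand trans to each other. Two bonds form, each joining one molecule to the other. C2-C8 is a new bond from the enamine carbon that bears the hydrogen to the imine carbon. C5-N6 is a new bond from the enamine carbon that bears the amino group to the imine nitrogen. C5-C2 drops to a single bond, and C8-N6 drops to a single bond. The product is an azetidine, a four-membered ring of C2, C5, N6 and C8, whose ring nitrogen N6 bears a hydrogen. C5 is now a ring carbon with both a methyl group and an amino group on it, and C2 and C5 are stereocentres with their configurations drawn.

The two barriers are taken from the separated molecules; one level serves throughout, B3LYP-D3(BJ)/def2-SVP, for geometries and harmonic frequencies too; free energies are for ideal gases at 1 atm each, 298.15 K; in this class two molecules meet at the saddle point. A Gibbs free energy of activation adds to the electronic barrier the changes in zero-point energy, thermal enthalpy and, times minus the temperature, entropy. In free energy the barrier of this step reads 63.4 kcal/mol, in electronic energy 48.3 kcal/mol: they differ by the correction, +15.1 kcal/mol. Two molecules become one unit at the saddle point, so free motion turns into vibration: the entropy term alone comes to +15.1 kcal/mol. 82 of this class's steps give a median correction of +13.4 kcal/mol; their middle four fifths span +12.1 kcal/mol to +14.4 kcal/mol; the step told here lies over that range. To estimate a further step of this class, add 13.4 kcal/mol to its electronic barrier and expect to be within 1.3 kcal/mol, as for at least four in five counted steps. Here: 48.3 kcal/mol plus 13.4 kcal/mol makes 61.7 kcal/mol, against 63.4 kcal/mol computed: 1.7 kcal/mol apart, outside the margin.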